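Look first at the lactone as drawn, `COC(=O)C[C:3]1=[CH:6][C@H:2](C)[O:8][C:7](=O)[CH2:4]1`. It is a ring of six atoms, five carbons and one oxygen. C2 carries a methyl group and one hydrogen, and it is bonded to the ring oxygen O8. C7 is the lactone carbonyl carbon, joined to O8 on one side and to the methylene C4 on the other. C4 is joined to C3, which carries the side chain with the methyl ester. C3 is double-bonded to C6, and C6 has one hydrogen and links C3 to C2.

The labelled reaction for the Z-alkene path runs `COC(=O)C[C:3]1=[CH:6][C@H:2](C)[O:8][C:7](=O)[CH2:4]1>>COC(=O)C[C:3](/[CH:6]=[CH:2]\C)=[CH2:4].O=[C:7]=[O:8]`. The ring gives up carbon dioxide and opens to a chain. Two bonds break: C4-C7 and C2-O8. C7 and O8 end up in the carbon dioxide, where O8-C7 rises to a double bond. In the remaining chain, C4-C3 rises to a double bond, C6-C2 rises to a double bond, and C3-C6 drops to a single bond. The chain is a diene with the ester side chain still on C3. The same bonds change on both routes, and the fork lies in the name of the new alkene between C6 and C2. The Z-alkene path ends in `C=C(/C=C\C)CC(=O)OC` and the E-alkene path ends in `C=C(/C=C/C)CC(=O)OC`, each beside carbon dioxide.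

Before any number, what should one expect from these structures? The forecaster pictured the ring flattening toward the forming diene at the transition state. It reasoned that the methyl group on C2 would point outward on the way to the E-alkene and inward on the way to the Z-alkene. The forecaster argued that an inward methyl would run into the hydrogens on C4. It thought that an outward methyl would meet no such contact. The forecaster judged that the ester side chain on C3 would behave alike on both paths, and that the carbon dioxide would depart alike. It reasoned that the inward methyl would be the one difference between the paths. The forecaster expected that the E-alkene path would have the lower barrier, and it guessed a size for the gap.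

Barriers are counted from the reactant at its lowest located minimum; unless something else is named they are given in electronic energy, in the gas phase, at ωB97M-V/def2-TZVP//B3LYP-D3(BJ)/def2-SVP. On the order of the two paths, the blind forecast that the E-alkene path would have the lower barrier holds: the barrier in electronic energy above the reactant at its lowest located minimum at ωB97M-V/def2-TZVP//B3LYP-D3(BJ)/def2-SVP in the gas phase on the Z-alkene path, 48.1 kcal/mol, is higher than that on the E-alkene path, 39.8 kcal/mol. The blind forecast of 3.0 kcal/mol for the gap by which the E-alkene path would lie below the other, both barriers taken in electronic energy above the reactant at its lowest located minimum at ωB97M-V/def2-TZVP//B3LYP-D3(BJ)/def2-SVP in the gas phase, came out 5.3 kcal/mol too small.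

The E-alkene path is favoured over the Z-alkene path, of the paths computed. Put as a single figure, the barrier in electronic energy above the reactant at its lowest located minimum at ωB97M-V/def2-TZVP//B3LYP-D3(BJ)/def2-SVP in the gas phase of the E-alkene path lies 8.3 kcal/mol below that of the Z-alkene path. The two transition states can also be read a second way. The barrier in electronic energy above the reactant at its lowest located minimum at B3LYP-D3(BJ)/def2-SVP in the gas phase on the Z-alkene path, 40.5 kcal/mol, is higher than that on the E-alkene path, 33.0 kcal/mol.

Now the far ends of the two paths, each a diene beside carbon dioxide. The reaction energy in electronic energy between the separate, relaxed molecules of the two sides at ωB97M-V/def2-TZVP//B3LYP-D3(BJ)/def2-SVP in the gas phase on the Z-alkene path, 8.9 kcal/mol, is higher than that on the E-alkene path, 3.9 kcal/mol.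

Next come the transition states themselves, and the two bonds that break, C4-C7 and C2-O8. How far along the path does each transition state stand? The transition state is central in both paths. One yardstick for the bonds: by bond order is meant the Wiberg bond order in the IAO basis, at B3LYP-D3(BJ)/def2-SVP. How do the two paths compare at this point? The two paths are about the same in the C4-C7 distance, the C2-O8 distance, the share of its change in bond order that C4-C7 has made and the share of its change in bond order that C2-O8 has made, all at the transition state. And within each path, how do the two breaking bonds stand against each other? At the Z-alkene transition state, C4-C7 is less advanced than C2-O8. In the same way, at the E-alkene transition state, C4-C7 is less advanced than C2-O8.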